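In `CC/[CH:6]=[N+:8](/C)[O-:4].C/[CH:1]=[CH:7]\OC(F)(F)F>>CC[C@@H:6]1[N:8](C)[O:4][C@@H:1](C)[C@H:7]1OC(F)(F)F`, the nitrone carbon C6 carries an ethyl group and one hydrogen and is double-bonded to N8, which bears a methyl group and the negatively charged oxygen O4. On the alkene, C1 carries a methyl group and C7 carries a trifluoromethoxy group, and these two substituents stand cis across the double bond. As drawn, from left to right, this step is a 1,3-dipolar cycloaddition of a nitrone to an alkene. C6-C7 forms and O4-C1 forms, while C6-N8 drops to a single bond and C7-C1 drops to a single bond. The product `CC[C@H]1[C@H](OC(F)(F)F)[C@H](C)ON1C` holds a ring of five atoms.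

The forecaster reasoned that the trifluoromethyl group would drain density from the ether oxygen, so that the alkene would be only weakly activated. The forecaster argued that the cis substituents and the groups on the nitrone would come into contact with the partner and raise the barrier. It expected a barrier lifted slightly by these two effects. The forecaster reasoned that the step would release energy because two pi bonds would become two sigma bonds in a five-membered ring, and it expected the lost conjugation and the substituted ring to temper that release.

The setting, unless another is named: electronic energy, ωB97M-V/def2-TZVP//B3LYP-D3(BJ)/def2-SVP, the gas phase, with a barrier measured from the separated molecules. For the climb to the saddle point, the calculation gives a 15.4 kcal/mol barrier in electronic energy above the separated molecules at ωB97M-V/def2-TZVP//B3LYP-D3(BJ)/def2-SVP in the gas phase. The blind forecast of 16.0 kcal/mol for the barrier in electronic energy above the separated molecules at ωB97M-V/def2-TZVP//B3LYP-D3(BJ)/def2-SVP in the gas phase was 0.6 kcal/mol too high, which counts as a hit.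

Zero-point energy is the vibrational energy that a molecule retains even at absolute zero. Once it is counted, the computed value is a 16.6 kcal/mol barrier in electronic energy with zero-point energy above the separated molecules at ωB97M-V/def2-TZVP//B3LYP-D3(BJ)/def2-SVP in the gas phase. Enthalpy gives a 16.0 kcal/mol barrier in enthalpy above the separated molecules at ωB97M-V/def2-TZVP//B3LYP-D3(BJ)/def2-SVP in the gas phase. The step to free energy brings a 30.4 kcal/mol barrier in free energy (harmonic, 1 atm) above the separated molecules at ωB97M-V/def2-TZVP//B3LYP-D3(BJ)/def2-SVP in the gas phase. Treating the low modes after Grimme yields a 30.9 kcal/mol barrier in free energy (low modes after Grimme, 1 atm) above the separated molecules at ωB97M-V/def2-TZVP//B3LYP-D3(BJ)/def2-SVP in the gas phase. A change of standard state yields a 28.5 kcal/mol barrier in free energy (harmonic, 1 M) above the separated molecules at ωB97M-V/def2-TZVP//B3LYP-D3(BJ)/def2-SVP in the gas phase. With that standard state and the low-mode treatment in place, the step has a 29.0 kcal/mol barrier in free energy (low modes after Grimme, 1 M) above the separated molecules at ωB97M-V/def2-TZVP//B3LYP-D3(BJ)/def2-SVP in the gas phase.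

The structures stay fixed for the next comparison. Level after level on the same structures (the saddle point and the minima on both sides, from B3LYP-D3(BJ)/def2-SVP), the barrier in electronic energy above the separated molecules in the gas phase reads 10.0 kcal/mol at B3LYP-D3(BJ)/def2-SVP, 18.7 kcal/mol at B3LYP/6-31G(d), 9.3 kcal/mol at PBE0-D3(BJ)/def2-SVP, 15.0 kcal/mol at ωB97X-D/6-311+G(d,p) and 15.4 kcal/mol at ωB97M-V/def2-TZVP. Set against the level of the geometries, in electronic energy in the gas phase, the change from B3LYP-D3(BJ)/def2-SVP to B3LYP/6-31G(d)//B3LYP-D3(BJ)/def2-SVP raises the barrier, counted from the separated molecules, by 8.7 kcal/mol. In electronic energy in the gas phase, the change from B3LYP-D3(BJ)/def2-SVP to ωB97X-D/6-311+G(d,p)//B3LYP-D3(BJ)/def2-SVP raises the barrier, counted from the separated molecules, by 5.0 kcal/mol. In electronic energy in the gas phase, the change from B3LYP-D3(BJ)/def2-SVP to PBE0-D3(BJ)/def2-SVP//B3LYP-D3(BJ)/def2-SVP moves the barrier, counted from the separated molecules, by 0.7 kcal/mol: the two values count as about the same.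

The last question is where the step leads. The path ends with a -26.3 kcal/mol reaction energy in electronic energy between the minima at the two ends of the path at ωB97M-V/def2-TZVP//B3LYP-D3(BJ)/def2-SVP in the gas phase. The geometry level gives a -20.3 kcal/mol reaction energy in electronic energy between the minima at the two ends of the path at B3LYP-D3(BJ)/def2-SVP in the gas phase. The separate molecules give a -32.9 kcal/mol reaction energy in electronic energy between the separate, relaxed molecules of the two sides at ωB97M-V/def2-TZVP//B3LYP-D3(BJ)/def2-SVP in the gas phase. The blind forecast of -24.0 kcal/mol for the reaction energy in electronic energy between the separate, relaxed molecules of the two sides at ωB97M-V/def2-TZVP//B3LYP-D3(BJ)/def2-SVP in the gas phase was 8.9 kcal/mol too high.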